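`N#[C:6][CH2:3][C@H:4](N)[O:5]O`

Four atoms carry all the bond changes of this step: C3, C4, O5 and C6, which form a ring of four atoms at the saddle point. The starting molecule `N#[C:6][CH2:3][C@H:4](N)[O:5]O` has a methylene carbon, C3, bonded on one side to the cyano carbon C6 and on the other to C4. C4 in turn bears an amino group and the hydroperoxy group, attached through O5. The whole step is `N#[C:6][CH2:3][C@H:4](N)[O:5]O>>N[CH:4]=[CH2:3].N#[C:6][O:5]O`. Read from the drawn structures, the cyano group leaves carbon and arrives at oxygen: C3-C6 breaks and O5-C6 forms. C4-O5 breaks in the same step, and with it the molecule parts into two fragments. C4-C3 rises to a double bond, which gives the enamine `C=CN`, while the cyano group and the hydroperoxy unit depart joined as `N#COO`.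

The structures say which bonds change; they give no energy. How high is the barrier of such a four-atom exchange, and how does the product pair stand against the starting molecule? A convention is needed at this point: unless something else is named, an energy here is an electronic energy at B3LYP-D3(BJ)/def2-SVP in the gas phase, and a barrier is counted from the minimum at the reactant end of the path. The saddle point and the minima on both sides of it were optimised at B3LYP-D3(BJ)/def2-SVP, and every other level discussed below is a single point on those structures. At the level of the optimisation the calculation finds a barrier of 60.7 kcal/mol in electronic energy above the minimum at the reactant end of the path at B3LYP-D3(BJ)/def2-SVP in the gas phase. The two ends of the path are separated by a reaction energy of 37.3 kcal/mol in electronic energy between the minima at the two ends of the path at B3LYP-D3(BJ)/def2-SVP in the gas phase.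

How much does the number move once the level is changed? The levels are taken here in the order of their names, starting with the one that keeps the basis set of the optimisation. This single point yields a barrier of 60.1 kcal/mol in electronic energy above the minimum at the reactant end of the path at B3LYP/def2-SVP//B3LYP-D3(BJ)/def2-SVP in the gas phase. In the comparison, set against B3LYP-D3(BJ)/def2-SVP, B3LYP/def2-SVP//B3LYP-D3(BJ)/def2-SVP moves the barrier, counted from the minimum at the reactant end of the path, by 0.6 kcal/mol, which counts as about the same, both in electronic energy in the gas phase. The corresponding result for the whole step is a reaction energy of 35.9 kcal/mol in electronic energy between the minima at the two ends of the path at B3LYP/def2-SVP//B3LYP-D3(BJ)/def2-SVP in the gas phase.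

Two further levels remain. The first of them returns a barrier of 69.1 kcal/mol in electronic energy above the minimum at the reactant end of the path at M06-2X/def2-TZVP//B3LYP-D3(BJ)/def2-SVP in the gas phase. Here, set against B3LYP-D3(BJ)/def2-SVP, M06-2X/def2-TZVP//B3LYP-D3(BJ)/def2-SVP raises the barrier, counted from the minimum at the reactant end of the path, by 8.3 kcal/mol, both in electronic energy in the gas phase. For the step as a whole it comes to a reaction energy of 40.4 kcal/mol in electronic energy between the minima at the two ends of the path at M06-2X/def2-TZVP//B3LYP-D3(BJ)/def2-SVP in the gas phase.

The last level assigns to the same saddle point a barrier of 66.6 kcal/mol in electronic energy above the minimum at the reactant end of the path at ωB97M-V/def2-TZVP//B3LYP-D3(BJ)/def2-SVP in the gas phase. Its result between the end points is a reaction energy of 40.7 kcal/mol in electronic energy between the minima at the two ends of the path at ωB97M-V/def2-TZVP//B3LYP-D3(BJ)/def2-SVP in the gas phase. What is shown concerns these four levels and this one saddle point alone, and for the last of them, set against B3LYP-D3(BJ)/def2-SVP, ωB97M-V/def2-TZVP//B3LYP-D3(BJ)/def2-SVP raises the barrier, counted from the minimum at the reactant end of the path, by 5.9 kcal/mol, both in electronic energy in the gas phase.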